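How high is the barrier of this step, and how far does that number differ from one level of theory to the next?

Good question, and the place to start is the structures, before any energy enters. Here is the reaction as drawn: `C=CC[N:5]=[N+:1]=[N-:2].C/[CH:8]=[CH:4]\CO>>C=CC[N:5]1[N:1]=[N:2][C@@H:8](C)[C@H:4]1CO`. On the left, the azide carries an allyl group on N5, and its chain of three nitrogens runs from N5 through N1, which bears the positive formal charge, to N2, which bears the negative one. In the alkene, C8 carries a methyl group and C4 carries a hydroxymethyl group. The allyl double bond has no label and stands unchanged on the right.

Now compare the two sides. On the right, N5 is bonded to C4 and N2 is bonded to C8, so two bonds form, N5-C4 and N2-C8, and a five-membered ring closes. C4-C8 drops to a single bond, and so does N5-N1.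

As drawn, from left to right, this step is a 1,3-dipolar cycloaddition of an azide to an alkene.

At the saddle point, the reacting atoms N5, N1, N2, C8 and C4 form a ring of five atoms. That saddle point and the minima on both sides were optimised at B3LYP-D3(BJ)/def2-SVP, and each other level here is a single point on those geometries.

So what is open? How high does the saddle point lie, what energy does the whole step carry, and what does each further level give for these two quantities?

Unless the sentence names something else, read every energy as electronic energy at B3LYP-D3(BJ)/def2-SVP in the gas phase and every barrier as measured from the separated molecules. Starting from the geometry's own level, the calculation gives an 11.5 kcal/mol barrier at B3LYP-D3(BJ)/def2-SVP in the gas phase, in electronic energy, above the separated molecules. For the whole step, the same calculation has a -31.9 kcal/mol reaction energy at B3LYP-D3(BJ)/def2-SVP in the gas phase, in electronic energy, between the separate, relaxed molecules of the two sides.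

Now for the level that carries the same name with the dispersion term left out. Here the saddle point stands at a 19.9 kcal/mol barrier at B3LYP/def2-SVP//B3LYP-D3(BJ)/def2-SVP in the gas phase, in electronic energy, above the separated molecules. The whole step comes with a -22.9 kcal/mol reaction energy at B3LYP/def2-SVP//B3LYP-D3(BJ)/def2-SVP in the gas phase, in electronic energy, between the separate, relaxed molecules of the two sides. What share belongs to the dispersion term? At B3LYP-D3(BJ)/def2-SVP, in electronic energy, the D3(BJ) dispersion term lowers the barrier, counted from the separated molecules, by 8.4 kcal/mol.

One level remains, and it bears a different name altogether. For the saddle point it gives a 15.7 kcal/mol barrier at ωB97X-D/def2-SVP//B3LYP-D3(BJ)/def2-SVP in the gas phase, in electronic energy, above the separated molecules. For the whole step it gives a -38.6 kcal/mol reaction energy at ωB97X-D/def2-SVP//B3LYP-D3(BJ)/def2-SVP in the gas phase, in electronic energy, between the separate, relaxed molecules of the two sides. How does that barrier stand against the geometry's own level? With B3LYP-D3(BJ)/def2-SVP as the reference, ωB97X-D/def2-SVP//B3LYP-D3(BJ)/def2-SVP gives a barrier, counted from the separated molecules, that is 4.2 kcal/mol higher, in electronic energy in the gas phase. Outside that comparison, ωB97M-V/def2-TZVP, which benchmarks usually find more accurate, gives this step a barrier of 18.0 kcal/mol and a reaction energy of -33.5 kcal/mol on the same geometries.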